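How does the computed barrier of each of the two reactions drawn next read in five kinds of energy, and what do the two series show side by side?

The first reaction is `C[CH:8]1[O:12]N[C:6](=O)[CH2:4]1>>C[CH:8]=[CH2:4].O=[C:6]1N[O:12]1`, and the second reaction is `C[c:7]1[n:10][nH][c:5](O)[cH:1]1>>C[C:7]1=[CH:1][C:5]2(O)N[N:10]12`.

What goes into the first reaction is `C[CH:8]1[O:12]N[C:6](=O)[CH2:4]1`, a single molecule with one ring of five atoms. Going round that ring one meets C8, O12, a nitrogen that carries a hydrogen, C6 and C4, and C4 is joined back to C8. C8 bears a methyl group and a hydrogen. C6 bears a carbonyl oxygen that stands outside the ring. C4 is a methylene carbon. O12 and C6 are both neighbours of the nitrogen but are not bonded to each other at the start. One bond forms: C6-O12 closes between these two atoms. Two bonds break: C4-C6 breaks, and C8-O12 breaks. C8-C4, drawn single in the ring, rises to a double bond. The reacting atoms C4, C6, O12 and C8 form a ring of four atoms at the transition state. The nitrogen keeps both of its ring neighbours throughout. Two molecules come out. One is `C[CH:8]=[CH2:4]`, propene, in which C8 still carries the methyl group and C4 has become a terminal alkene carbon. The other is `O=[C:6]1N[O:12]1`, a ring of three atoms made of C6, the nitrogen and O12, with the carbonyl oxygen still on C6. Neither the alkene nor the three-membered ring was there at the start. How high does the saddle point of this change stand?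

All barriers here stand at ωB97M-V/def2-TZVP on geometries from B3LYP-D3(BJ)/def2-SVP in the gas phase; each barrier is counted from the minimum at the reactant end of the path. Temperature 298.15 K; zero-point and thermal terms from the frequencies at B3LYP-D3(BJ)/def2-SVP. From electronic energy to free energy, the first reaction's barrier in kcal/mol reads 83.9, 80.3 (zero-point energy added), 80.7 (enthalpy), 79.9 (free energy, harmonic, 1 atm), 79.9 (free energy, low modes after Grimme, 1 M).

What goes into the second reaction is `C[c:7]1[n:10][nH][c:5](O)[cH:1]1`, again a single molecule with one ring of five atoms, here drawn with delocalised bonds. Its ring runs from C7 to N10, on to a nitrogen that carries a hydrogen, then to C5 and C1, and C1 is joined back to C7. C7 bears a methyl group, C5 bears a hydroxyl group, and C1 bears a hydrogen. N10 and C5 both flank the hydrogen-bearing nitrogen and are not bonded to each other at the start. One bond forms: C5-N10 closes across the ring. Of the listed bonds none breaks. Three ring bonds change their order in the drawing: C5-C1 drops to a single bond, C7-C1 rises to a double bond, and C7-N10 drops to a single bond. The one product is `C[C:7]1=[CH:1][C:5]2(O)N[N:10]12`, in which two small rings share an edge. One of them holds three atoms: C5, the hydrogen-bearing nitrogen and N10. The other holds four atoms: C7, C1, C5 and N10. C5 now has four single bonds, one of them to the hydroxyl group. The methyl group stays on C7. What does this ring contraction cost?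

The barrier of the second reaction, kind by kind, in kcal/mol: 88.2 (electronic energy), 85.7 (with zero-point energy), 85.5 (enthalpy), 85.9 (free energy, harmonic, 1 atm), 85.8 (free energy, low modes after Grimme, 1 M).

Set side by side, the first reaction turns one molecule into two, the second reaction one into one; in neither is a hydrogen among the atoms whose bonds form or break. The drawings show further likenesses. Each starting ring has five atoms, a methyl group and two heteroatoms next to each other, and in each a new bond spans the hydrogen-bearing nitrogen to give a ring of three atoms. The drawings show further differences too. One starting ring holds an oxygen beside its nitrogen and carries a carbonyl group; the other holds two nitrogens and carries a hydroxyl group. One ring is drawn with single bonds, the other with delocalised bonds. One is cut into an alkene and a small ring, while the other keeps every atom in a single bicyclic frame. What does zero-point energy do to each barrier?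

In the calculation, zero-point energy shifts the first reaction's barrier by -3.6 kcal/mol and the second reaction's by -2.5 kcal/mol; 1.1 kcal/mol lies between the two steps, and the lower one is the first reaction's. Next comes the step from enthalpy to free energy: going from enthalpy to free energy (harmonic, 1 atm) moves the second reaction's barrier by +0.4 kcal/mol and the first reaction's by -0.8 kcal/mol: the second reaction's step is the higher by 1.2 kcal/mol. How do the two zero-point steps stand among other computed reactions of their kinds? -3.6 kcal/mol is the first reaction's zero-point step; the 1,588 computed reactions in which one molecule ends as more have a median of -4.2 kcal/mol, with the first tenth at -6.1 kcal/mol and the last at -2.3 kcal/mol: it lies between the two tenths. The second reaction's zero-point step, -2.5 kcal/mol, lies between the first and the last tenth of the 5,363 computed reactions in which one molecule stays one: median -2.2 kcal/mol, first and last tenth -3.9 kcal/mol and -0.9 kcal/mol. What of the standard state? Moving the standard state from 1 atm to 1 M leaves both free-energy barriers as they are: in each reaction one species goes in and one saddle point comes out. Where do the two barriers stand against each other at the two ends of the series? Read from end to end, in electronic energy the second reaction's barrier is the higher by 4.3 kcal/mol, in free energy (low modes after Grimme, 1 M) by 5.9 kcal/mol: the gap has grown by 1.6 kcal/mol. How common is the order of the two zero-point steps among such pairs? The zero-point step is the lower for the reaction whose molecule ends as more, as in 66 of 100 pairs of this kind.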